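Student: How high is the barrier when dihydrogen cleaves the acyl-oxygen bond of this acyl nitrite, and what does the transition state look like?

Let me begin with what a forecaster had in hand before any calculation, and what was missing. It saw the drawn structures, the list of bonds that change, and the method to be used. It saw no energy, no length and no bond order. The reaction is `C[C:9](=O)[O:1][N:6]=[O:4].[H][H]>>C[CH:9]=O.[NH+:6]([O-:4])=[O:1]`. To fix the names, partner A is `C[C:9](=O)[O:1][N:6]=[O:4]`, which bears O1, O4, N6 and C9, and partner B is `[H][H]`, which bears Ha and Hb. Reading the drawing, N6-Hb forms and C9-Ha forms, while Ha-Hb breaks and C9-O1 breaks. The products are `C[CH:9]=O` and `[O:1]=[NH+:6][O-:4]`. Five of the six named atoms, namely C9, Ha, Hb, N6 and O1, make up a ring at the transition state, and O4 stands outside that ring.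

Now the reasoning from the structures alone. The forecaster pictured one hydrogen atom going to the acyl carbon like a hydride, and it pictured the other going to nitrogen like a proton. The forecaster judged dihydrogen a poor partner for this, because its bond was thought to be strong and apolar. It reasoned that the bond would have to stretch a good deal before the new bonds could give anything back. The forecaster thought that the acyl-oxygen bond offered no strong push. It also reasoned that delivering the proton to nitrogen should give the poorer tautomer and add to the cost. A ring of this size was expected to be awkward at the hydrogen atoms as well. From all this the forecaster expected a demanding climb. For the geometry, the forecaster expected a clearly stretched bond between the two hydrogen atoms, a new bond from carbon to hydrogen that would still be long, and a partly broken acyl-oxygen bond. The forecaster assumed a reaction energy close to zero, and it reasoned that making and breaking would both be under way. It concluded that the saddle point should lie in the middle of the path.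

Turn to the calculation, starting with geometry. Dihydrogen begins with Ha-Hb measuring 0.76 Å at the reactant end of the path, and the optimised saddle point has Ha-Hb measuring 0.93 Å at the transition state. On that distance, the forecast of 1.05 Å for Ha-Hb was 0.12 Å too long, which counts as a hit. The carbon end of the hydrogen transfer comes next: the same structure shows C9-Ha measuring 1.54 Å, against C9-Ha measuring 1.12 Å at the product end of the path. The blind forecast of 1.45 Å for C9-Ha at the transition state was 0.09 Å too short, which counts as a hit. The two remaining bonds that form or break complete the picture, with N6-Hb measuring 1.46 Å and C9-O1 measuring 1.86 Å.

Lengths say where the atoms are; bond orders say how much bonding is there. A convention is needed here: bond orders are Wiberg bond orders in the IAO basis and charges are IAO charges, at B3LYP-D3(BJ)/def2-SVP. In these terms, C9-O1 stands at 60% of its change in bond order at the transition state, and Ha-Hb stands at 51% of its change in bond order. For the two new bonds to hydrogen, N6-Hb and C9-Ha are about equally far along at the transition state. The course of the path itself is simple to state: the path runs in one stage. Over the whole set, on average the four forming and breaking bonds stand at 48% of their change in bond order at the transition state. As to where the saddle point sits, the blind forecast that the transition state would be central holds: the saddle point is central.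

That leaves your question about the height. One more convention before any energy: unless something else is named, an energy here is an electronic energy at ωB97M-V/def2-TZVP on geometries from B3LYP-D3(BJ)/def2-SVP in the gas phase, and a barrier is counted from the separated molecules. The two sides of the reaction are separated by a reaction energy of 4.9 kcal/mol in electronic energy between the separate, relaxed molecules of the two sides at ωB97M-V/def2-TZVP//B3LYP-D3(BJ)/def2-SVP in the gas phase. A look at where the cost arises helps: the 44.3 kcal/mol of electronic energy to distort partner A, the 8.1 kcal/mol of electronic energy to distort partner B and the electronic interaction energy of -8.9 kcal/mol between them add up to the barrier of 43.5 kcal/mol in electronic energy above the separated molecules at B3LYP-D3(BJ)/def2-SVP in the gas phase. The refined energy on the same geometry yields a 52.7 kcal/mol barrier in electronic energy above the separated molecules at ωB97M-V/def2-TZVP//B3LYP-D3(BJ)/def2-SVP in the gas phase. Against this figure, the blind forecast of 58.0 kcal/mol for the barrier in electronic energy above the separated molecules at ωB97M-V/def2-TZVP//B3LYP-D3(BJ)/def2-SVP in the gas phase was 5.3 kcal/mol too high.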